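Start with what sits on the reacting atoms in `CC(=O)[CH:6]=[N+:2]=[N-:8].C[CH:7]=[S:9]>>CC(=O)[C@H:6]1[N:2]=[N:8][C@@H:7](C)[S:9]1`. C6 carries one hydrogen and an acetyl group, and it is double-bonded to N2, with N8 at the end of the diazo chain. C7 carries one hydrogen and a methyl group, and it is double-bonded to S9. Reading across to the product, C6-S9 is a new bond and N8-C7 is a new bond, while C6-N2 drops to a single bond and S9-C7 drops to a single bond. The product ring holds five atoms: C6, N2, N8, C7 and S9. The step drawn here, read from left to right, is a 1,3-dipolar cycloaddition of a diazo compound to a thiocarbonyl group.

Anyone deciding whether to set this up wants one number for the barrier, yet that number depends on choices. How high is the saddle point? From which starting point is it counted? What happens to it when the method changes? Where does the step finish?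

Some ground rules come ahead of any energy: what follows is electronic energy at ωB97M-V/def2-TZVP on geometries from B3LYP-D3(BJ)/def2-SVP in the gas phase wherever nothing else is named, with each barrier counted from the separated molecules. The step has a barrier of 8.2 kcal/mol in electronic energy above the separated molecules at ωB97M-V/def2-TZVP//B3LYP-D3(BJ)/def2-SVP in the gas phase.

A barrier needs a zero, and that one sits with the two molecules apart. The minimum at the reactant end of the path is a complex of the two partners, a starting point of its own. The step then has a barrier of 14.2 kcal/mol in electronic energy above the complex of the two partners at ωB97M-V/def2-TZVP//B3LYP-D3(BJ)/def2-SVP in the gas phase. The distance between the two zeros can also be read with the method that built the geometries. Counted from the complex of the two partners the barrier in electronic energy at B3LYP-D3(BJ)/def2-SVP in the gas phase is 8.3 kcal/mol higher than counted from the separated molecules. Keep basis-set superposition in mind: with a double-zeta basis, partners that sit close use each other's basis functions, so the complex and the saddle point both come out a few kcal/mol too low relative to the separated molecules.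

Now keep the structures and change only the method. With the saddle point and the minima on both sides kept as optimised at B3LYP-D3(BJ)/def2-SVP, the barrier in electronic energy above the separated molecules in the gas phase comes to 3.9 kcal/mol at B3LYP-D3(BJ)/def2-SVP, 8.9 kcal/mol at M06-2X/def2-TZVP, 7.9 kcal/mol at ωB97X-D/def2-SVP, 11.1 kcal/mol at ωB97X-D/def2-TZVP and 8.2 kcal/mol at ωB97M-V/def2-TZVP. Three of these methods can be set, one at a time, against the one that built the geometries. For the first, in electronic energy in the gas phase, the change from B3LYP-D3(BJ)/def2-SVP to M06-2X/def2-TZVP//B3LYP-D3(BJ)/def2-SVP raises the barrier, counted from the separated molecules, by 5.0 kcal/mol. For the second, in electronic energy in the gas phase, the change from B3LYP-D3(BJ)/def2-SVP to ωB97X-D/def2-SVP//B3LYP-D3(BJ)/def2-SVP raises the barrier, counted from the separated molecules, by 4.0 kcal/mol. For the third, in electronic energy in the gas phase, the change from B3LYP-D3(BJ)/def2-SVP to ωB97X-D/def2-TZVP//B3LYP-D3(BJ)/def2-SVP raises the barrier, counted from the separated molecules, by 7.2 kcal/mol.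

Last comes where the step leads. The path has a reaction energy in electronic energy between the minima at the two ends of the path at B3LYP-D3(BJ)/def2-SVP in the gas phase that comes to -15.2 kcal/mol. The same path has a reaction energy in electronic energy between the minima at the two ends of the path at ωB97M-V/def2-TZVP//B3LYP-D3(BJ)/def2-SVP in the gas phase that comes to -22.0 kcal/mol.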